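Look first at what is drawn. The diene `[CH2:7]=[CH:9]/[CH:6]=[CH:2]/OC` is the same in both reactions, and it carries a methoxy group on C2. Its partner is either `[CH2:1]=[CH:5][N+](=O)[O-]`, the nitro member, or `[CH2:1]=[CH:5]C(=O)N(C)C`, the dimethylcarbamoyl member. What has been changed? Only the group on C5, and C5 is an atom that gains a bond, to C2. The methylene end C7 of the diene joins the methylene end C1 of the partner. Two bonds form, C7-C1 and C2-C5, and a six-membered ring closes. C7-C9, C6-C2 and C1-C5 each drop to a single bond. C9-C6 rises to a double bond.

What would you expect from these structures alone? The forecaster reasoned that the nitro group would pull strongly on the alkene. The forecaster judged that the lone pair on the amide nitrogen would blunt the pull of the neighbouring carbonyl. It expected the nitro member to have the lower barrier, and it expected a clear gap between the two members. What follows is electronic energy at ωB97M-V/def2-TZVP on geometries from B3LYP-D3(BJ)/def2-SVP in the gas phase wherever nothing else is named, with each barrier counted from the separated molecules. The blind forecast that the nitro member would have the lower barrier holds: the barrier in electronic energy above the separated molecules at ωB97M-V/def2-TZVP//B3LYP-D3(BJ)/def2-SVP in the gas phase for the nitro member, 11.8 kcal/mol, is lower than that for the dimethylcarbamoyl member, 14.9 kcal/mol. And the size of the difference? The barrier in electronic energy above the separated molecules at ωB97M-V/def2-TZVP//B3LYP-D3(BJ)/def2-SVP in the gas phase of the nitro member lies 3.1 kcal/mol below that of the dimethylcarbamoyl member. The blind forecast of 6.0 kcal/mol for the gap by which the nitro member would lie below the other, both barriers taken in electronic energy above the separated molecules at ωB97M-V/def2-TZVP//B3LYP-D3(BJ)/def2-SVP in the gas phase, came out 2.9 kcal/mol too large.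

Now take the transition states and look at the bonds one at a time. The bond orders are of Wiberg's kind, in the IAO basis, at B3LYP-D3(BJ)/def2-SVP. The group stands on C5. Then ask about C2-C5, the new bond at that atom. C2-C5 at the transition state of the nitro member, 2.68 Å, is longer than that bond at the transition state of the dimethylcarbamoyl member, 2.55 Å. What about C7-C1, the other new bond, between the two methylene ends? The two members are about the same in the C7-C1 distance and the mean share of their change in bond order that the two forming bonds have made, all at the transition state. Inside each structure, how do the two new bonds stand against each other? C7-C1 is further along than C2-C5 at the transition state of the nitro member, and at the transition state of the dimethylcarbamoyl member, C2-C5 is less advanced than C7-C1. How evenly do they change? The synchronicity at the transition state of the nitro member, 0.47, is smaller than that at the transition state of the dimethylcarbamoyl member, 0.62. Where on the path do you find these structures? The transition state is early in both members. And where does the step end, once the ring has closed? The reaction energy in electronic energy between the separate, relaxed molecules of the two sides at ωB97M-V/def2-TZVP//B3LYP-D3(BJ)/def2-SVP in the gas phase for the dimethylcarbamoyl member, -42.0 kcal/mol, is higher than that for the nitro member, -45.5 kcal/mol. One question remains for you. Does the barrier go along with the C2-C5 distance at the transition state? In this pair the lower barrier in electronic energy above the separated molecules at ωB97M-V/def2-TZVP//B3LYP-D3(BJ)/def2-SVP in the gas phase goes with the longer C2-C5 distance at the transition state.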